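The forecaster thought first of one open chain closing into two rings: `CO/[CH:3]=[CH:9]/CCC/[CH:5]=[CH:8]/[CH:7]=[CH:4]/Cl>>CO[C@H:3]1[C@@H:9]2CCC[C@H:5]2[CH:8]=[CH:7][C@H:4]1Cl`. The step drawn here, read from left to right, is an intramolecular Diels-Alder reaction. A methoxy group sits on C3, and C3 is double-bonded to C9. Three methylene carbons link C9 to C5. C5 is double-bonded to C8, C7 is double-bonded to C4, a single bond joins C8 to C7, and C4 carries the chlorine. Two bonds form, C5-C9 and C4-C3. C8-C7 rises to a double bond, while C5-C8, C7-C4 and C9-C3 each drop to a single bond. The product is drawn with a five-membered ring fused to a six-membered ring, and one double bond stays in the six-membered ring.

The forecaster reasoned that the methoxy group would make the double bond between C3 and C9 electron-rich. It expected the nucleophilic end to be C9, the carbon remote from the oxygen. The forecaster judged that the chlorine would be a weak perturbation, mildly withdrawing by induction. A donor partner facing an essentially neutral four-carbon unit should give only a modest electronic driving force. A trans ring fusion on a short tether was thought to add to the barrier. From these points the forecaster inferred a figure for the barrier.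

The forecaster expected the two new bonds to be unequal. It reasoned that the tether would hold C9 close to C5. C5-C9 would also join the nucleophilic C9 to an end that the forecaster wrongly called unsubstituted (C5 carries the tether), and it should be the shorter bond. The forecaster expected C4-C3 to trail, because it would join the carbon bearing the methoxy group to the carbon bearing the chlorine. The polarization of the double bond was thought to work against early bonding there as well. From lengths of that size the forecaster concluded that the transition state would be central.

Now the calculation, and the saddle point comes first. The structure there has a single imaginary frequency of 518i cm-1. C5-C9 makes up 46% of the stretching of the two forming bonds in the imaginary mode, and C4-C3 makes up 54% of the stretching of the two forming bonds in the imaginary mode. Along the path the bonds change in one stage.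

Next come the two new bonds, one at a time. The optimised structure has a C5-C9 distance of 2.12 Å at the transition state. The forecast of 2.15 Å for C5-C9 proved 0.03 Å too long, which counts as a hit. The bond at the other side of the new ring comes with a C4-C3 distance of 2.34 Å. The forecast of 2.40 Å for C4-C3 proved 0.06 Å too long, which counts as a hit. C4-C3 at the transition state, 2.34 Å, is longer than C5-C9, 2.12 Å. For scale, the same two bonds come to a C5-C9 distance of 1.54 Å at the product end of the path and a C4-C3 distance of 1.56 Å.

Lengths tell one part of the story, and the electrons tell another. For that second part, the bond orders are of Wiberg's kind, in the IAO basis and the charges are IAO charges, at B3LYP-D3(BJ)/def2-SVP. The two new bonds carry a C5-C9 bond order of 0.42 at the transition state and a C4-C3 bond order of 0.32. The bond order of C4-C3 at the transition state, 0.32, is smaller than that of C5-C9, 0.42. The other bonds of the ring under construction carry a C8-C7 bond order of 1.40 at the transition state, a C5-C8 bond order of 1.41 and a C7-C4 bond order of 1.47. The old double bond at the methoxy end has a C9-C3 bond order of 1.40. In terms of progress, C5-C9 has made 43% of its change in bond order, and C4-C3 has made 34% of its change in bond order. The two forming bonds have made 38% of their change in bond order on average, and the calculation adds a synchronicity of 0.87 at the transition state. The blind forecast that the transition state would be central does not hold: the saddle point is early.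

What remains is the energy, the figure a chemist planning this ring closure looks for. Unless something else is named, barriers are counted from the minimum at the reactant end of the path and given in electronic energy, in the gas phase, at ωB97M-V/def2-TZVP//B3LYP-D3(BJ)/def2-SVP. Across the whole step the calculation arrives at a reaction energy that comes to -28.1 kcal/mol between the minima at the two ends of the path, in electronic energy at ωB97M-V/def2-TZVP//B3LYP-D3(BJ)/def2-SVP in the gas phase. For the climb itself it gives a barrier that comes to 31.2 kcal/mol above the minimum at the reactant end of the path, in electronic energy at ωB97M-V/def2-TZVP//B3LYP-D3(BJ)/def2-SVP in the gas phase. The blind forecast of 24.0 kcal/mol for the barrier in electronic energy above the minimum at the reactant end of the path at ωB97M-V/def2-TZVP//B3LYP-D3(BJ)/def2-SVP in the gas phase proved 7.2 kcal/mol too low.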